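`C/[N+:6]([CH2-:2])=[CH:1]\C.CO[CH:7]=[CH2:8]`

One of the two molecules is built around a nitrogen, N6, which carries a formal positive charge and a methyl group. N6 is double-bonded to C1, a carbon with one hydrogen and a methyl group. N6 is also singly bonded to C2, a methylene end with a formal negative charge. The other molecule is a small alkene. C7 carries a methoxy group and one hydrogen, and C8, its partner in the double bond, is a methylene end with no substituent. The reaction as drawn is `C/[N+:6]([CH2-:2])=[CH:1]\C.CO[CH:7]=[CH2:8]>>CO[C@H:7]1[C@@H:1](C)[N:6](C)[CH2:2][CH2:8]1`.

As drawn, from left to right, this step is a 1,3-dipolar cycloaddition of an azomethine ylide to an alkene.

The product holds a ring of five atoms with a nitrogen in it. That ring runs through C7, C1, N6, C2 and C8. Two bonds form, C1-C7 and C2-C8. C1-N6 drops to a single bond, and C7-C8 drops to a single bond. The methoxy group stays on C7, the methyl groups stay on C1 and N6, and C1 and C7 become neighbouring stereocentres, so the carbon with the methyl group ends up next to the carbon with the methoxy group. The formal charges on N6 and C2 are gone in the product.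

Now the path itself. Here the level is B3LYP-D3(BJ)/def2-SVP in the gas phase, energies are told in electronic energy and a barrier is measured from the complex of the two partners, save where something else is named. The bond orders are of Wiberg's kind, in the IAO basis. The atoms to look at are C1 with C7 and C2 with C8. 2% of the way along the stretch of the path in which the bonds change, the electronic energy at B3LYP-D3(BJ)/def2-SVP in the gas phase lies 1.1 kcal/mol above the complex of the two partners; C1-C7 measures 2.79 Å (bond order 0.08), C2-C8 measures 2.82 Å (0.10).

Where on this path does the transition state lie? 32% of the stretch of the path in which the bonds change lies before the transition state.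

How far have the two new bonds changed there? At the transition state the two forming bonds stand, on average, at 22% of their change in bond order; under 40% counts as early and over 60% as late, so it is early; the per cent of the stretch measures something else, the place on the way.

How high does the transition state stand? The calculation finds a barrier of 2.8 kcal/mol in electronic energy above the complex of the two partners at B3LYP-D3(BJ)/def2-SVP in the gas phase. Beside it stands a barrier of 4.1 kcal/mol in electronic energy above the complex of the two partners at ωB97M-V/def2-TZVP//B3LYP-D3(BJ)/def2-SVP in the gas phase.

Do C1-C7 and C2-C8 change together or one after the other? Along the path C2-C8 and C1-C7 change together. C2-C8 and C1-C7 are about equally far along at the transition state. Bond by bond, C1-C7 reaches half of its change at 54% of the stretch of the path in which the bonds change, and C2-C8 reaches half of its change at 52% of that stretch. The path runs in one stage.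

Look again at C1 with C7 and C2 with C8. 76% of the way along the stretch of the path in which the bonds change, the electronic energy at B3LYP-D3(BJ)/def2-SVP in the gas phase lies 21.5 kcal/mol below the complex of the two partners; C1-C7 measures 1.97 Å (bond order 0.74), C2-C8 measures 1.96 Å (0.80). The path goes on beyond the point at 76% of that stretch: the energy there is still 38.6 kcal/mol above the minimum at the product end of the path. The step has a reaction energy that comes to -60.1 kcal/mol in electronic energy between the minima at the two ends of the path at B3LYP-D3(BJ)/def2-SVP in the gas phase.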